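We start with what the forecaster had on the board: the structures, the bonds that change, the level, the medium and the question asked. It could see no energy, no length and no charge from the calculation. We draw the step as it saw it: `CC[N+:8](=[CH2:7])[O-:3].CCOC(=O)C[C:6]#[CH:9]>>CCOC(=O)C[C:6]1=[CH:9][CH2:7][N:8](CC)[O:3]1`. As drawn, from left to right, this step is a 1,3-dipolar cycloaddition of a nitrone to an alkyne. Partner A is `[CH2:7]=[N+:8]([O-:3])CC`, which bears O3, C7 and N8, and partner B is `[CH:9]#[C:6]CC(=O)OCC`, which bears C6 and C9.

Let us read the drawing slowly. In partner A, C7 is a methylene end doubly bonded to N8, and N8 also carries O3 and an ethyl group. In partner B, C9 is the terminal alkyne carbon and C6 is the internal one. C6 carries a methylene that leads to the ester group. Two bonds form, C7-C9 and O3-C6. The product holds a five-membered ring of O3, N8, C7, C9 and C6. C7-N8 drops to a single bond. The triple bond C9-C6 is drawn as a double bond in the product.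

What can one reason from that alone? The forecaster reasoned that the methylene would insulate the ester group from the triple bond. The ester should neither lower the alkyne orbitals appreciably nor conjugate with the forming double bond. The forecaster judged that the alkyne would be essentially unactivated. It expected a reaction that would be reasonably easy but not fast, and it guessed a barrier to match. The forecaster expected C7-C9 to be the shorter of the two forming distances at the transition state. It expected O3-C6 to be the longer one because it mistakenly thought that bond would be longer when complete, though a C-O single bond is in fact shorter than a C-C single bond. The forecaster reasoned that a strongly exothermic reaction should have an early transition state. Both forming bonds should still be far from their final lengths.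

Now to the saddle point, and we take the geometry first. The optimised structure has C7-C9 measuring 2.16 Å at the transition state. The forecast of 2.20 Å for C7-C9 is 0.04 Å longer than the calculated value and counts as a hit. On the oxygen side the calculation has O3-C6 measuring 2.16 Å. The forecast of 2.40 Å for O3-C6 is 0.24 Å longer than the calculated value. The path ends with C7-C9 measuring 1.51 Å at the product end of the path and O3-C6 measuring 1.37 Å.

Let us stay with the saddle point a moment and look at the electrons. The charges are IAO charges and the bond orders are of Wiberg's kind, in the IAO basis, at B3LYP-D3(BJ)/def2-SVP. The two new contacts appear as C7-C9 with a bond order of 0.36 at the transition state and O3-C6 with a bond order of 0.29. Among the bonds already present we find C7-N8 with a bond order of 1.40, C9-C6 with a bond order of 2.50 and N8-O3 with a bond order of 1.23. C7-C9 has made 36% of its change in bond order, and O3-C6 has made 27% of its change in bond order. On average the two forming bonds stand at 32% of their change in bond order, and the calculation assigns a synchronicity of 0.86 at the transition state. The blind forecast that the transition state would be early holds: this is an early transition state. Along the path the bonds change in one stage.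

What passes between the two molecules on the way up? Partner A has given up 0.03 e of charge at the transition state, and partner B has taken up 0.03 e of charge at the transition state. Across the frontier orbitals of the pair, the gap from the HOMO of partner B to the LUMO of partner A at B3LYP-D3(BJ)/def2-SVP, 6.8 eV, is larger than the gap from the HOMO of partner A to the LUMO of partner B at B3LYP-D3(BJ)/def2-SVP, 6.2 eV.

Energies come next, and here the level is ωB97X-D/def2-TZVP//B3LYP-D3(BJ)/def2-SVP in the gas phase, energies are told in electronic energy and a barrier is measured from the separated molecules, save where something else is named. For the whole step the calculation gives a -51.6 kcal/mol reaction energy at ωB97X-D/def2-TZVP//B3LYP-D3(BJ)/def2-SVP in the gas phase, in electronic energy, between the separate, relaxed molecules of the two sides. Bending the two partners into their saddle-point shapes has its price, and the 13.2 kcal/mol of electronic energy to distort partner A, the 10.0 kcal/mol of electronic energy to distort partner B and the electronic interaction energy of -20.1 kcal/mol between them add up to the barrier of 3.1 kcal/mol in electronic energy above the separated molecules at B3LYP-D3(BJ)/def2-SVP in the gas phase. Now the barrier itself: one set of structures, the saddle point and the minima on both sides as optimised at B3LYP-D3(BJ)/def2-SVP, gives a barrier in electronic energy above the separated molecules in the gas phase of 3.1 kcal/mol at B3LYP-D3(BJ)/def2-SVP, 4.8 kcal/mol at M06-2X/6-31G(d), 10.0 kcal/mol at M06-2X/def2-TZVP, 6.0 kcal/mol at ωB97X-D/def2-SVP and 11.2 kcal/mol at ωB97X-D/def2-TZVP. The blind forecast of 15.0 kcal/mol for the barrier in electronic energy above the separated molecules at ωB97X-D/def2-TZVP//B3LYP-D3(BJ)/def2-SVP in the gas phase lies 3.8 kcal/mol over the calculated value.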